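The bonds to be broken in `COC(=O)O[C@@H]1C[C@H:8]2[C:7](C(=O)OC)=[CH:2][C@@H:9]1[C:6](=O)[O:1]2>>COC(=O)O[C@@H]1C[CH:8]=[C:7](C(=O)OC)[CH:2]=[CH:9]1.O=[C:6]=[O:1]` are C9-C6 and C8-O1. No bond forms between atoms that were apart in the reactant; every other change is one of bond order among atoms already joined.

What goes in? The reactant, `COC(=O)O[C@@H]1C[C@@H:8]2[O:1][C:6](=O)[C@H:9]1[CH:2]=[C:7]2C(=O)OC`, is a bicycle. Its six-membered carbon ring runs through C8, C7, C2 and C9, on through a ring carbon that carries the methyl carbonate group, then through a methylene group and back to C8. The ring double bond joins C7 and C2. Across the carbon ring lies a lactone bridge: C9 is bonded to the carbonyl carbon C6, C6 to the oxygen O1, and O1 to C8. C8 and C9 are the two bridgehead atoms.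

What comes out? Carbon dioxide, `O=[C:6]=[O:1]`, is built from C6, O1 and the carbonyl oxygen on C6. The other product, `COC(=O)O[C@H]1C=CC(C(=O)OC)=CC1`, keeps the six-membered carbon ring, now with two double bonds in it.

The step drawn here, read from left to right, is a retro-Diels-Alder loss of carbon dioxide from the bicyclic adduct of a 2-pyrone and an alkene.

What happens to each bond from left to right? C9-C6 breaks, and C8-O1 breaks. Inside the carbon ring, C9-C2 rises to a double bond, C7-C8 rises to a double bond, and C2-C7 drops to a single bond. In the departing fragment, O1-C6 rises to a double bond. The two double bonds of the new ring are linked through C2 and C7, and each oxygen on C6 ends up as a double-bonded end of carbon dioxide.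

What sits on and next to the reacting atoms? C7 carries the methyl ester group and no hydrogen, and it stands between C8 and C2. C2 carries one hydrogen and no other group. C8 carries one hydrogen, and its neighbour in the ring, outside the bridge, is the methylene group. C9 also carries one hydrogen, and its neighbour on that side is the ring carbon with the methyl carbonate group. C6 carries no hydrogen, only its carbonyl oxygen, and O1 carries nothing beyond its two ring bonds. The ester group stays on C7 in the diene ring of the product. The methyl carbonate group stays on its own carbon, and that carbon and the methylene group are the two ring atoms outside the double bonds.

At B3LYP-D3(BJ)/def2-SVP in the gas phase: electronic energies, counted from the minimum at the reactant end of the path; a bond's progress is the share made of its change in Wiberg bond order between the path's two ends. 31.2 kcal/mol up to the saddle point, -11.6 kcal/mol from end to end of the path. The saddle point in numbers: C9-C6 1.84 Å (bond order 0.54) and C8-O1 2.12 Å (bond order 0.30).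

54%: so far, on the mean, the two breaking bonds have come at the saddle point; over 246 steps of the class, computed alike, the median is 54%, and the middle eight tenths run from 53% to 55%: this step lies at that median. Cut in two at their median reaction energy, -9.5 kcal/mol, these steps stand so: the more downhill half has its saddle points at a median of 54%, the other half at 54%: within a point of each other: in this class the two halves do not part; this step is of the more downhill half. Three classes, computed alike and ordered by their median reaction energies, each with that median and, behind it, the median of how far the bonds have come at its saddle points: a 1,3-dipolar cycloaddition of a nitrile ylide to an imine, 35 steps: -56.2 kcal/mol, 26%; this step's class, 246 steps: -9.5 kcal/mol, 54%; a [3,3]-sigmatropic shift of an allylic azide (Winstein rearrangement), 72 steps: +3.5 kcal/mol, 52%. Over the steps of this step's class the bond in C9-C6's place is the further along at the saddle point in 0 of every 100, the one in C8-O1's place in 100; in 0 the two are level or no call can be made; in this step C8-O1 is the further along. Within one point of the median of this step's class: there lie eight of ten or more of its steps, and so much a next step of the class has to allow for.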